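A: How much does the barrier of this step depend on the level of theory?

B: Let us begin with the drawing, `COc1ccccc1[C:6]#[N+:4][O-:2].Cl[CH:5]=[CH2:3]>>COc1ccccc1[C:6]1=[N:4][O:2][C@@H:5](Cl)[CH2:3]1`. C6 carries a benzene ring, and that ring has a methoxy group on the carbon next to the point of attachment. N4 bears the formal positive charge and O2 the formal negative charge. On the other partner, C5 carries the chlorine atom and C3 is a methylene end. The step drawn here, read from left to right, is a 1,3-dipolar cycloaddition of a nitrile oxide to an alkene. Two bonds form: C6-C3 and O2-C5. C3-C5 drops to a single bond, C6-N4 drops from a triple to a double bond, and the product holds a five-membered ring through C6, N4, O2, C5 and C3, with the chlorine atom still on C5.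

The saddle point and the minima on both sides were optimised at B3LYP-D3(BJ)/def2-SVP. Every other level here is a single point on those geometries. At the saddle point the reacting atoms form a ring of five atoms. Your question now splits in two. How high is the barrier to joining these atoms? And how far does its value differ when B3LYP-D3(BJ)/def2-TZVP or ωB97M-V/def2-TZVP takes the place of the geometry's own level?

What follows is electronic energy at B3LYP-D3(BJ)/def2-SVP in the gas phase, with each barrier counted from the separated molecules, wherever nothing else is named. Take the shifts in order, beginning with the change of basis set alone. For that change, from B3LYP-D3(BJ)/def2-SVP to B3LYP-D3(BJ)/def2-TZVP//B3LYP-D3(BJ)/def2-SVP the barrier, counted from the separated molecules, rises by 2.4 kcal/mol; both barriers are in electronic energy in the gas phase. For the second single-point level, from B3LYP-D3(BJ)/def2-SVP to ωB97M-V/def2-TZVP//B3LYP-D3(BJ)/def2-SVP the barrier, counted from the separated molecules, rises by 4.6 kcal/mol; both barriers are in electronic energy in the gas phase.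

With the shifts in hand, what are the barriers themselves? Level after level on the same structures (the saddle point and the minima on both sides, from B3LYP-D3(BJ)/def2-SVP), the barrier in electronic energy above the separated molecules in the gas phase reads 10.2 kcal/mol at B3LYP-D3(BJ)/def2-SVP, 12.6 kcal/mol at B3LYP-D3(BJ)/def2-TZVP and 14.8 kcal/mol at ωB97M-V/def2-TZVP.

What of the whole step, the product set against the two reactants? The calculation assigns it a -46.0 kcal/mol reaction energy in electronic energy between the separate, relaxed molecules of the two sides at B3LYP-D3(BJ)/def2-SVP in the gas phase. Next in the same order of levels comes a -41.4 kcal/mol reaction energy in electronic energy between the separate, relaxed molecules of the two sides at B3LYP-D3(BJ)/def2-TZVP//B3LYP-D3(BJ)/def2-SVP in the gas phase. The final entry is a -52.2 kcal/mol reaction energy in electronic energy between the separate, relaxed molecules of the two sides at ωB97M-V/def2-TZVP//B3LYP-D3(BJ)/def2-SVP in the gas phase.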